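The forecaster could see the drawn structures, the bonds that change, the level, the medium and the question asked. It could see no number of the calculation. The two molecules and their product are drawn like this: `N#Cc1cccc([N:8]=[N+:9]=[N-:3])c1.O=C1OC[CH:6]=[CH:5]1>>N#Cc1cccc([N:8]2[N:9]=[N:3][C@H:5]3C(=O)OC[C@@H:6]23)c1`.

What do the structures themselves show? The step drawn here, read from left to right, is a 1,3-dipolar cycloaddition of an azide to an alkene. Partner A is `N#Cc1cccc([N:8]=[N+:9]=[N-:3])c1`, which bears N3, N8 and N9, and partner B is `O=C1[CH:5]=[CH:6]CO1`, which bears C5 and C6. In partner B, C5 stands next to the carbonyl carbon and C6 stands next to the ring methylene. N8 carries the benzene ring with its cyano group. N8-C6 and N3-C5 form, and a new ring of five atoms closes on partner B.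

What barrier should these structures lead to? The forecaster reasoned that the cyano group would make partner A a weaker nucleophile and would push the barrier up a little. The forecaster expected the ester group to make partner B a reasonably good partner all the same. From these two points it guessed a value for the barrier in free energy.

Which forming bond should be the shorter one at the transition state? The forecaster reasoned that C6 would be the electrophilic end of the alkene and that N8 would carry the larger orbital coefficient. It reasoned that the stronger interaction would join N8 to C6. It expected N8-C6 to be the shorter of the two and N3-C5 to be the longer.

Where should the transition state sit along the path? The forecaster judged that azide and alkene would be only moderately deformed at that point. It judged that the reaction would be exergonic by a moderate margin, and it concluded that the transition state would be central.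

How high is the barrier in the calculation? The setting, unless another is named: free energy (harmonic, 1 M), ωB97M-V/def2-TZVP//B3LYP-D3(BJ)/def2-SVP, the gas phase, with a barrier measured from the separated molecules. A first figure is a barrier of 13.9 kcal/mol in electronic energy above the separated molecules at B3LYP-D3(BJ)/def2-SVP in the gas phase. Next comes a barrier of 31.1 kcal/mol in free energy (harmonic, 1 M) above the separated molecules at ωB97M-V/def2-TZVP//B3LYP-D3(BJ)/def2-SVP in the gas phase. The blind forecast of 26.0 kcal/mol for the barrier in free energy (harmonic, 1 M) above the separated molecules at ωB97M-V/def2-TZVP//B3LYP-D3(BJ)/def2-SVP in the gas phase lies 5.1 kcal/mol under the calculated value.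

What does the whole step deliver? The calculation closes it with a -9.8 kcal/mol reaction energy in free energy (harmonic, 1 M) between the separate, relaxed molecules of the two sides at ωB97M-V/def2-TZVP//B3LYP-D3(BJ)/def2-SVP in the gas phase.

What does reaching the transition state ask of each partner? The electronic distortion energy of partner A at B3LYP-D3(BJ)/def2-SVP in the gas phase, 22.5 kcal/mol, is larger than that of partner B, 8.7 kcal/mol. Opposite these costs stands an electronic interaction energy of -17.2 kcal/mol between the two distorted partners at the transition state at B3LYP-D3(BJ)/def2-SVP in the gas phase.

How long are the forming bonds at the transition state? The optimised structure has N8-C6 measuring 2.08 Å at the transition state. The forecast of 2.10 Å for N8-C6 is 0.02 Å longer than the calculated value and counts as a hit. For the other new bond the calculation has N3-C5 measuring 2.12 Å. The forecast of 2.30 Å for N3-C5 is 0.18 Å longer than the calculated value. N8-C6 at the transition state, 2.08 Å, is shorter than N3-C5, 2.12 Å. The product has N8-C6 measuring 1.46 Å at the product end of the path and N3-C5 measuring 1.49 Å.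

One question remains, and it needs a convention: charges are IAO charges and bond orders are Wiberg bond orders in the IAO basis, at B3LYP-D3(BJ)/def2-SVP. How far have the bonds come at the transition state? The structure shows a bond order of 0.37 for N8-C6 at the transition state and a bond order of 0.37 for N3-C5. Inside the partners it shows a bond order of 1.36 for N8-N9, a bond order of 1.45 for C6-C5 and a bond order of 2.12 for N9-N3. N8-C6 stands at 38% of its change in bond order, and N3-C5 stands at 37% of its change in bond order. The path runs in one stage, and along the path N3-C5 and N8-C6 change together. The two forming bonds have made 38% of their change in bond order on average at the transition state. The blind forecast that the transition state would be central does not hold: this is an early transition state.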